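`C[C:6]1=[CH:4][CH:5]=[CH:2]C1.FC(F)(F)[CH:7]=[O:9]>>C[C@@:6]12C[C@@H:2]([CH:5]=[CH:4]1)[C@H:7](C(F)(F)F)[O:9]2`

`Cl[C:6]1=[CH:4][CH:5]=[CH:2]C1.FC(F)(F)[CH:7]=[O:9]>>FC(F)(F)[C@H:7]1[C@H:2]2C[C@:6](Cl)([CH:4]=[CH:5]2)[O:9]1`

The two reactions drawn here belong to one class: read from left to right, each is a hetero-Diels-Alder reaction of a diene with a heterodienophile.

The one difference between the two drawings is the group on C6: a methyl group in the methyl member, a chlorine atom in the chloro member. C6 is one end of the diene, a cyclopentadiene whose five-membered ring holds C6, C4, C5, C2 and one methylene carbon, with double bonds between C6 and C4 and between C5 and C2. The partner in both members is trifluoroacetaldehyde: its aldehyde carbon, C7, carries a trifluoromethyl group and is double-bonded to O9. Two bonds form in each member, C2-C7 and C6-O9, and no bond breaks entirely. C7-O9 drops to a single bond, as do C4-C6 and C2-C5, while C5-C4 rises to a double bond. The changed group therefore sits directly on a reacting atom, the carbon that gains the bond to O9. Both members have an exo transition state, with the reacting atoms in a ring of six atoms. Each product is a bridged bicyclic ether: a six-membered ring of C6, C4, C5, C2, C7 and O9, with the methylene carbon spanning C2 and C6. C4 and C5 share the remaining double bond, and C7 keeps its trifluoromethyl group.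

No structure is optimised anew for the other kind of energy: geometries and harmonic frequencies are those of B3LYP-D3(BJ)/def2-SVP; two barriers that lie 1.0 kcal/mol or less apart count as too close to call; the level and the medium stay the same throughout: B3LYP-D3(BJ)/def2-SVP, in the gas phase; a barrier means, for both members, the height above the separated molecules; for the free energies every molecule counts as an ideal gas at 1 atm and 298.15 K; from two separated molecules a barrier in free energy also counts the free motion that is lost when the two move as one at the saddle point, which the electronic energy leaves out.

In electronic energy one finds a barrier of 4.1 kcal/mol for the methyl member and of 7.4 kcal/mol for the chloro member; the gap is 3.3 kcal/mol, and the lower barrier is the methyl member's.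

The methyl member comes to a barrier of 19.8 kcal/mol in free energy, the chloro member to one of 23.3 kcal/mol; the gap is 3.5 kcal/mol, and the lower barrier is the methyl member's.

Between electronic energy and free energy the two barriers move by +15.7 kcal/mol (the methyl member) and +15.9 kcal/mol (the chloro member); the chloro member's barrier less the methyl member's makes a gap of +3.3 kcal/mol before the change and of +3.5 kcal/mol after, a move of 0.2 kcal/mol.

Taking the counted pairs of the class together, 509 pairs of 516 reactions, a single barrier moves by a median of 15.2 kcal/mol, the gap of a pair by a median of 0.4 kcal/mol, signs left aside; eight of ten gaps stay within 0.7 kcal/mol; 357 of the pairs have a gap that is called in electronic energy: in free energy the order is kept in 325 of these, turned round in none and too close to call in 32; this pair is one of those counted.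

Should a further pair of this class come up, take the gap in electronic energy as the estimate of the gap in free energy, usually to within 0.7 kcal/mol; a barrier by itself moves by 15.2 kcal/mol in the median, at least twice as far as a gap (0.4 kcal/mol); none of these numbers says how accurate the harmonic treatment is.

This pair's own move of the gap, 0.2 kcal/mol, lies within the 0.7 kcal/mol that covers eight cases of ten; and the order stands: the lower barrier is the methyl member's in electronic energy and in free energy.

How often such an estimate holds was counted on some computed cases of the class; for further cases it may hold less often.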